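At the reactant end of the path stand two molecules, `CC(=O)C=[N+]=[N-]` and `CC(C)=CC1CC1`, with all their drawn bonds intact. With labels on the reacting atoms, the reaction as drawn is `CC(=O)[CH:2]=[N+:5]=[N-:9].C[C:7](C)=[CH:6]C1CC1>>CC(=O)[C@H:2]1[N:5]=[N:9][C@H:6](C2CC2)[C:7]1(C)C`. The step drawn here, read from left to right, is a 1,3-dipolar cycloaddition of a diazo compound to an alkene.

The left-hand side can be read atom by atom. In the diazo compound, C2 bears one hydrogen and a carbonyl group, whose carbon in turn carries a methyl group. C2 is doubly bonded to N5, which has a formal positive charge, and N5 is doubly bonded to the terminal N9, which has a formal negative charge. In the alkene, C7 bears two methyl groups and is doubly bonded to C6, and C6 bears one hydrogen and a three-membered carbon ring.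

The right-hand side holds a ring of five atoms, running through C2, N5, N9, C6 and C7 and back to C2. Two bonds form to close it: C2-C7 and N9-C6. C2-N5 drops to a single bond, and so does C7-C6. N5-N9 is drawn double on both sides. The carbonyl group stays on C2, the three-membered ring stays on C6, and both methyl groups stay on C7. The formal charges on N5 and N9 are gone from the drawing, and C2 and C6 are drawn with a defined configuration.

Unless something else is named, barriers are counted from the complex of the two partners and given in electronic energy, in the gas phase, at B3LYP-D3(BJ)/def2-SVP. Bond orders are Wiberg bond orders in the IAO basis. The pairs of atoms to look at are C2 with C7 and N9 with C6. The point at 5% of the stretch of the path in which the bonds change has an electronic energy at B3LYP-D3(BJ)/def2-SVP in the gas phase of 16.7 kcal/mol above the complex of the two partners, with 2.63 Å for C2-C7 (bond order 0.06), 2.50 Å for N9-C6 (0.07).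

Where does the transition state lie? The transition state lies at 40% of the stretch of the path in which the bonds change. How high does it stand? The calculation finds a barrier that comes to 26.8 kcal/mol in electronic energy above the complex of the two partners at B3LYP-D3(BJ)/def2-SVP in the gas phase, and beside it stands a barrier that comes to 29.0 kcal/mol in electronic energy above the complex of the two partners at ωB97M-V/def2-TZVP//B3LYP-D3(BJ)/def2-SVP in the gas phase. At this structure the reacting atoms form a ring of five atoms, and the carbonyl group on C2 is s-trans: its oxygen lies on the side of its bond to C2 away from the double bond C2-N5.

How far have the bond changes come there? Judged by how far the bond changes have come at the transition state, 37% on average (under 40% early, over 60% late), the transition state is early; the per cent of the stretch says where it lies on the way, which is another measure. Which of the two new bonds has come further at the transition state? N9-C6 and C2-C7 are about equally far along at the transition state. Do C2-C7 and N9-C6 change together or one after the other? Along the path N9-C6 and C2-C7 change together. At what point does each of the two reach the middle of its change? C2-C7 reaches half of its change at 50% of the stretch of the path in which the bonds change, and N9-C6 reaches half of its change at 50% of that stretch.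

The same pairs, C2 with C7 and N9 with C6, are the ones to look at once more. The point at 51% of the stretch of the path in which the bonds change has an electronic energy at B3LYP-D3(BJ)/def2-SVP in the gas phase of 25.3 kcal/mol above the complex of the two partners, with 2.14 Å for C2-C7 (bond order 0.49), 2.07 Å for N9-C6 (0.49). The path goes on beyond the point at 51% of that stretch: the energy there is still 39.6 kcal/mol above the minimum at the product end of the path. The step has a -14.3 kcal/mol reaction energy in electronic energy between the minima at the two ends of the path at B3LYP-D3(BJ)/def2-SVP in the gas phase. This step's reaction energy is better taken from ωB97M-V/def2-TZVP, which on the same geometries gives -23.8 kcal/mol.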